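Start with the reactant as drawn, `C/[C:6](N)=[C:8](/N)[CH2:5][C:3](=O)O`. C6 carries a methyl group and an amino group and is joined by a double bond to C8. C8 carries a second amino group and the methylene carbon C5. C5 in turn holds C3, the carbon of the carboxylic acid group.

What has to change to reach `C[C:6](N)([C:3](=O)O)[C:8](N)=[CH2:5]`? The acid carbon leaves the methylene carbon and arrives at the other end of the three-carbon chain: C5-C3 breaks and C3-C6 forms. C5-C8 rises to a double bond, and C8-C6 drops to a single bond. In the product C6 is bonded to four groups: methyl, amino, the acid carbon and C8. C5 is now a terminal methylene end.

What shape does the saddle point take? The reacting atoms C3, C5, C8 and C6 form a ring of four atoms there, with the acid carbon held between the carbon it leaves and the carbon it joins.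

How high is the barrier for such a shift of a whole acid group, and how does the product compare in energy with the reactant? A convention comes ahead of any value: unless something else is named, an energy here is an electronic energy at B3LYP-D3(BJ)/def2-SVP in the gas phase, and a barrier is counted from the minimum at the reactant end of the path. The saddle point and the minima on both sides were optimised at that level, and every other level named below is a single point on those structures.

At the geometry's own level the calculation finds a barrier in electronic energy above the minimum at the reactant end of the path at B3LYP-D3(BJ)/def2-SVP in the gas phase that comes to 53.9 kcal/mol. The two ends of the path are separated by a 1.1 kcal/mol reaction energy in electronic energy between the minima at the two ends of the path at B3LYP-D3(BJ)/def2-SVP in the gas phase.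

What does the same method give with its dispersion term removed? The single points yield a barrier in electronic energy above the minimum at the reactant end of the path at B3LYP/def2-SVP//B3LYP-D3(BJ)/def2-SVP in the gas phase that comes to 55.1 kcal/mol, and alongside it a 2.7 kcal/mol reaction energy in electronic energy between the minima at the two ends of the path at B3LYP/def2-SVP//B3LYP-D3(BJ)/def2-SVP in the gas phase. As for the part of that term, at B3LYP-D3(BJ)/def2-SVP, in electronic energy, the D3(BJ) dispersion term lowers the barrier, counted from the minimum at the reactant end of the path, by 1.1 kcal/mol.

What does the remaining level say, which differs in both method and basis set? Here the computed result is a barrier in electronic energy above the minimum at the reactant end of the path at ωB97M-V/def2-TZVP//B3LYP-D3(BJ)/def2-SVP in the gas phase that comes to 52.6 kcal/mol, with a 1.1 kcal/mol reaction energy in electronic energy between the minima at the two ends of the path at ωB97M-V/def2-TZVP//B3LYP-D3(BJ)/def2-SVP in the gas phase. Set against the geometry's own level, going from B3LYP-D3(BJ)/def2-SVP to ωB97M-V/def2-TZVP//B3LYP-D3(BJ)/def2-SVP, in electronic energy in the gas phase, lowers the barrier, counted from the minimum at the reactant end of the path, by 1.3 kcal/mol.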